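We put the reaction on the board, `CC(C)(C)[C:8](=[O:3])[CH:7](O)[OH:5]>>CC(C)(C)[CH:8]([OH:3])[C:7](O)=[O:5]`, and the forecaster's first thought on seeing it is that H7 should be hydridic. The forecaster reasoned that the two oxygens on C7 push electron density toward that hydrogen. It reasoned that C8 would take H7 up as the electrophilic partner, and that H5 would go from O5 to O3 in the same event.

Let us read the drawing ourselves. The reactant is `CC(C)(C)[C:8](=[O:3])[CH:7](O)[OH:5]`, the product `CC(C)(C)[CH:8]([OH:3])[C:7](=[O:5])O`. C8 bears the tert-butyl group and the double bond to O3. C7, next to it, bears two hydroxyl groups and H7. Between the two pictures C7-H7 breaks and C8-H7 forms. O5-H5 breaks and O3-H5 forms. C7-O5 rises to a double bond, and C8-O3 drops to a single bond. The six reacting atoms make up a ring at the saddle point.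

On the height of the barrier, the forecaster expected a cramped arrangement with acute angles at both bridging hydrogens. It reasoned that a hydride shift between two adjacent carbons in a neutral, uncatalysed molecule should be costly, and that coupling it to the proton transfer would not remove that cost. The forecaster thought the tert-butyl group would make C8 a slightly poorer taker of hydride, which should push the barrier up a little. On geometry, it expected both breaking bonds to be stretched, and it pictured H5 as somewhat advanced toward O3. For the look of the transition state, the forecaster judged that the pull of a favourable reaction energy would be offset by the constraints of the bridging hydrogens, so that the saddle point should be central.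

Now we turn to the calculation, geometry first. At the saddle point we find 1.66 Å for C8-H7 and 1.02 Å for O3-H5 and 1.27 Å for C7-H7 and 1.73 Å for O5-H5 at the transition state. For everything that follows on bonding we note that the bond orders are of Wiberg's kind, in the IAO basis and the charges are IAO charges, at B3LYP-D3(BJ)/def2-SVP on the data set's geometries. On the proton side of the ring, O5-H5 has made 87% of its change in bond order at the transition state, and O3-H5 has made 84% of its change in bond order. On the hydride side, C7-H7 has made 39% of its change in bond order, and C8-H7 has made 28% of its change in bond order. Setting the two breaking bonds side by side, the bond order of C7-H7 at the transition state, 0.56, is larger than that of O5-H5, 0.15. The calculation also gives a synchronicity of 0.71 at the transition state, and on average the four forming and breaking bonds stand at 59% of their change in bond order at the transition state. The two carbon-oxygen bonds of the ring show a bond order of 1.35 for C7-O5 and a bond order of 1.32 for C8-O3. As for the hydrogen between the carbons, the calculation gives H7 with a charge of 0.09 e.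

Next come the energies, and we fix the convention: barriers are counted from the reactant as the data set optimised it on its own; unless something else is named they are given in electronic energy, in the gas phase, at B3LYP-D3/TZVP. The energies are the RGD1 data set's own, at B3LYP-D3/TZVP; the set assigned the saddle point to this reaction with a trained classifier and reports no path followed from it at a DFT level; bond orders and charges are ours, at B3LYP-D3(BJ)/def2-SVP on the data set's geometries. For the forward step the calculation gives a barrier of 40.2 kcal/mol in electronic energy at B3LYP-D3/TZVP in the gas phase (above the reactant as the data set optimised it on its own). Between the two sides it gives a reaction energy of -15.0 kcal/mol in electronic energy at B3LYP-D3/TZVP in the gas phase (between the molecules of the two sides, each as the data set optimised it on its own). For the way back it gives a reverse barrier in electronic energy at B3LYP-D3/TZVP in the gas phase (above the product as the data set optimised it on its own) that comes to 55.2 kcal/mol.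

We go through the items one by one. On the barrier: the blind forecast of 45.0 kcal/mol for the barrier in electronic energy at B3LYP-D3/TZVP in the gas phase (above the reactant as the data set optimised it on its own) came out 4.8 kcal/mol too high. On the carbon-hydrogen bond that breaks: the blind forecast of 1.35 Å for C7-H7 at the transition state came out 0.08 Å too long, which counts as a hit. On the oxygen-hydrogen bond that breaks: the forecast of 1.25 Å for O5-H5 came out 0.48 Å too short. On the position of the saddle point: the blind forecast that the transition state would be central holds: the saddle point is central.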